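`CC(C)/[CH:3]=[S+:7]/[O-:4].CC(=O)OC[C:1]#[C:6]C`

Start with what is drawn. One partner is `CC(C)/[CH:3]=[S+:7]/[O-:4]`, where C3 carries an isopropyl group and is doubly bonded to S7, and S7 carries O4. The other partner is an internal alkyne, with C1 and C6 as its two triple-bonded carbons. C6 has a methyl group in both members. C1 has the group that varies: acetoxymethyl in `C[C:6]#[C:1]COC(C)=O`, 3-pyridyl in `C[C:6]#[C:1]c1cccnc1`. Two bonds form, C3-C6 and O4-C1, and C3-S7 drops to a single bond and C1-C6 to a double bond, so a ring of five atoms closes through C1, C6, C3, S7 and O4. The varied group therefore stands directly on an atom that gains a bond. In the acetoxymethyl member a methylene carbon is bonded to C1, and in the 3-pyridyl member a ring carbon is.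

The forecaster reasoned that a ring conjugated with the triple bond would stabilize partial charge developing at C1. It argued that the electron-poor ring would lower the empty orbital of the alkyne and bring it closer to the filled orbital of the sulfine. The forecaster judged the acetoxymethyl chain to be insulated from the triple bond by its methylene, and it expected only a weak inductive effect. The forecaster expected part of the ring's advantage to be paid back in the ground state of the alkyne. The forecaster concluded that the 3-pyridyl member would have the lower barrier, and it guessed the size of the gap as well.

What follows is electronic energy at ωB97M-V/def2-TZVP on geometries from B3LYP-D3(BJ)/def2-SVP in the gas phase wherever nothing else is named, with each barrier counted from the complex of the two partners. The blind forecast that the 3-pyridyl member would have the lower barrier does not hold: the barrier in electronic energy above the complex of the two partners at ωB97M-V/def2-TZVP//B3LYP-D3(BJ)/def2-SVP in the gas phase for the acetoxymethyl member, 25.1 kcal/mol, is lower than that for the 3-pyridyl member, 27.6 kcal/mol. On the size of the gap, the blind forecast of 2.0 kcal/mol for the gap by which the 3-pyridyl member would lie below the other, both barriers taken in electronic energy above the complex of the two partners at ωB97M-V/def2-TZVP//B3LYP-D3(BJ)/def2-SVP in the gas phase, came out 4.5 kcal/mol too large. Swapping acetoxymethyl for 3-pyridyl on C1, the barrier in electronic energy above the complex of the two partners at ωB97M-V/def2-TZVP//B3LYP-D3(BJ)/def2-SVP in the gas phase of the 3-pyridyl member lies 2.5 kcal/mol above that of the acetoxymethyl member.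

Now the two transition states. The group stands on C1. The bond to ask about next is O4-C1. O4-C1 at the transition state of the acetoxymethyl member, 2.19 Å, is shorter than that bond at the transition state of the 3-pyridyl member, 2.24 Å. With C3-C6 beside it, the acetoxymethyl member shows C3-C6 at 2.23 Å and O4-C1 at 2.19 Å at the transition state of the acetoxymethyl member. The 3-pyridyl member shows C3-C6 at 2.21 Å and O4-C1 at 2.24 Å at the transition state of the 3-pyridyl member. Next, how far the bonds have come. The bond orders are of Wiberg's kind, in the IAO basis, at B3LYP-D3(BJ)/def2-SVP. The two members are about the same in the C3-C6 distance, the mean share of their change in bond order that the two forming bonds have made and the synchronicity, all at the transition state. As for the position along the path, the transition state is early in both members.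

Then the far end of the path, the rings `CC(=O)OCC1=C(C)[C@H](C(C)C)SO1` and `CC1=C(c2cccnc2)OS[C@@H]1C(C)C`. The reaction energy in electronic energy between the minima at the two ends of the path at ωB97M-V/def2-TZVP//B3LYP-D3(BJ)/def2-SVP in the gas phase for the 3-pyridyl member, -46.6 kcal/mol, is higher than that for the acetoxymethyl member, -49.8 kcal/mol.

One more pair of barriers remains. The acetoxymethyl member has a 17.4 kcal/mol barrier in electronic energy above the complex of the two partners at B3LYP-D3(BJ)/def2-SVP in the gas phase for the acetoxymethyl member. The 3-pyridyl member comes to a 20.6 kcal/mol barrier in electronic energy above the complex of the two partners at B3LYP-D3(BJ)/def2-SVP in the gas phase for the 3-pyridyl member.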